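Which groups sit on the reacting atoms of `CC(=O)/[CH:8]=[N+:5](\C)[CH2-:2].N#CC[CH:9]=[CH2:6]>>CC(=O)[C@H:8]1[N:5](C)[CH2:2][CH2:6][C@@H:9]1CC#N`? In `[CH2-:2]/[N+:5](C)=[CH:8]/C(C)=O` the reacting ends are C2 and C8, with N5 between them. C2 is a bare methylene end with two hydrogens and a formal negative charge. N5 bears a methyl group and the formal positive charge. C8 bears one hydrogen and an acetyl group, whose carbonyl carbon is bonded directly to C8. In `[CH2:6]=[CH:9]CC#N` the double bond lies between C6 and C9. C6 is a terminal methylene with two hydrogens and no substituent. C9 bears one hydrogen and a cyanomethyl group, so one methylene carbon stands between C9 and the cyano group.

The step drawn here, read from left to right, is a 1,3-dipolar cycloaddition of an azomethine ylide to an alkene.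

Which bonds form, and between which atoms? The bond C8-C9 forms between the acetyl-bearing carbon of the ylide and the alkene carbon with the cyanomethyl group. The bond C2-C6 forms between the two methylene ends. C9-C6 drops to a single bond.

What becomes of the formal charges? The product as drawn has none. N5 stands there with three single bonds: to C2, to C8 and to its methyl group.

What ring results? The product `CC(=O)[C@@H:8]1[C@@H:9](CC#N)[CH2:6][CH2:2][N:5]1C` holds a five-membered ring of four carbons and one nitrogen. Around it the atoms run N5, C2, C6, C9, C8 and back to N5.

Where do the groups end up? The acetyl group stays on C8, the cyanomethyl group stays on C9 and the methyl group stays on N5. C8 and C9 are neighbours in the ring, each still with one hydrogen, and both are drawn as stereocentres. C2 and C6 are ring methylenes with two hydrogens each.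

Which parts of the groups stay out of the change? The carbonyl group of the acetyl substituent and the triple bond of the cyano group are absent from the bonds that change. Both stand outside the ring in the product.

What shape has the transition state of this step? It is exo, with the carbonyl of the acetyl group s-cis to the reacting C8-N5 double bond.

Energies are electronic, at B3LYP-D3(BJ)/def2-SVP in the gas phase, counted from the complex of the two partners; how far a bond has come means the share made of its change in Wiberg bond order between the path's two ends. This step's barrier is 6.0 kcal/mol and its reaction energy -38.1 kcal/mol. The saddle point in numbers: C8-C9 2.52 Å (bond order 0.23) and C2-C6 2.23 Å (bond order 0.35).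

There the two forming bonds have come 30% of their way on the mean; in its class, 258 steps computed alike, the median is 27% and eight of ten lie between 20% and 30%: this step lies at the upper edge of that span, within a point of its end. These steps split at their median reaction energy, -43.0 kcal/mol: the more downhill half has its saddle points at a median of 26%, the other half at 27%: within a point of each other: in this class the two halves do not part; this step is of the less downhill half. Its class beside two others computed alike, in the order of their median reaction energies; each gives that median and the median of how far the bonds have come at the saddle points: this step's own class, 258 steps: -43.0 kcal/mol, 27%; 209 steps of the kind a four-electron ring opening of a 2H-oxete: -27.6 kcal/mol, 48%; 45 steps of the kind a loss of dihydrogen from a cyclohexa-1,4-diene to an arene: -3.4 kcal/mol, 47%. Eight of ten or more of the steps of this step's class keep within 7 points of its median; allow for as much on a next step of the class. On the same geometries the more reliable ωB97M-V/def2-TZVP puts this step's reaction energy about 7 kcal/mol lower than B3LYP-D3(BJ)/def2-SVP does, which would make it about -45 kcal/mol. At ωB97M-V/def2-TZVP the median reaction energy for this step's class would be about -52 kcal/mol in place of -43.0 kcal/mol.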